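`C=C[N:6]=[N+:7]=[N-:4].C[C:3]([N+](=O)[O-])=[CH2:1]`

How far along its path does the saddle point of this step lie, and where does that place it among the steps of its class?

The ring of five reacting atoms at the saddle point holds N6, N7 and N4 of the azide and C1 and C3 of the alkene, and the reaction as drawn is `C=C[N:6]=[N+:7]=[N-:4].C[C:3]([N+](=O)[O-])=[CH2:1]>>C=C[N:6]1[N:7]=[N:4][CH2:1][C@@:3]1(C)[N+](=O)[O-]`. As drawn, from left to right, this step is a 1,3-dipolar cycloaddition of an azide to an alkene.

The azide `C=C[N:6]=[N+:7]=[N-:4]` is a chain of three nitrogen atoms: N6 is bonded to the vinyl group, N7 stands in the middle with a formal positive charge, and N4 is the open end with a formal negative charge. The alkene `[CH2:1]=[C:3](C)[N+](=O)[O-]` has its double bond between C3 and C1. C3 bears a methyl group and a nitro group, and C1 is a methylene end with two hydrogens and no other group.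

The two partners join end to end, N6 to C3 and N4 to C1. Two bonds form: N6-C3 is a new bond between the substituted nitrogen of the azide and the carbon with the methyl and nitro groups, and N4-C1 is a new bond between the open end of the azide and the methylene end. N6-N7 drops to a single bond, and C3-C1 drops to a single bond. N7-N4 is drawn as a double bond on both sides of the arrow. No bond breaks in the drawing.

The product `C=C[N:6]1[N:7]=[N:4][CH2:1][C@@:3]1(C)[N+](=O)[O-]` is a five-membered ring of three nitrogen atoms and two carbon atoms, running N6, N7, N4, C1, C3 and back to N6. In it N6 still bears the vinyl group, whose carbon-carbon double bond stands unchanged. C3 now has four neighbours, namely N6, C1, the methyl carbon and the nitro nitrogen, and it is drawn as a stereocentre. C1 lies between N4 and C3 as a ring methylene with its two hydrogens. The formal charges of the azide chain are gone from the ring, and those left in the product stand in the nitro group.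

A bond's progress is the share made of its change in Wiberg bond order from end to end of the path; the energies, electronic, in the gas phase, at B3LYP-D3(BJ)/def2-SVP, count from the complex of the two partners. This step's barrier is 19.4 kcal/mol and its reaction energy -20.3 kcal/mol. The saddle point in numbers: N6-C3 2.17 Å (bond order 0.29) and N4-C1 2.03 Å (bond order 0.43). 35%: so far, on the mean, the two forming bonds have come at the saddle point; over 434 steps of the class, computed alike, the median is 35%, and the middle eight tenths run from 26% to 39%: this step lies inside that span. Up to a reaction energy of -21.0 kcal/mol, their median, these steps make up the more downhill half, with saddle points at a median of 34%; the other half at 37%: in this class the bonds have come less far at the saddle points of the more downhill steps; this step is of the less downhill half. Three classes computed alike, in the order of their median reaction energies, each with that median and with the median of how far the bonds have come at its saddle points: 410 steps of the kind a 1,3-dipolar cycloaddition of a nitrile sulfide to an alkene: -33.6 kcal/mol, 27%; this step's own class, 434 steps: -21.0 kcal/mol, 35%; 508 steps of the kind a [1,5]-sigmatropic hydrogen shift: -3.4 kcal/mol, 49%. Within 9 points of the median of this step's class: there lie eight of ten or more of its steps, and so much a next step of the class has to allow for; less far the more downhill that next step is. At the more reliable ωB97M-V/def2-TZVP the median reaction energy for the 1,3-dipolar cycloaddition of a nitrile sulfide to an alkene would be about -44 kcal/mol in place of -33.6 kcal/mol.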